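The forecaster saw the drawn structures, the list of bonds that change, the level of theory and the medium; it saw no number from the calculation. The step is `C=C(C)C(C)(N)[CH:3](N)[OH:5]>>C=C(C)C(C)(N)[C:3](N)=[O:5].[H][H]`. In the reactant `C=C(C)C(C)(N)[CH:3](N)[OH:5]`, C3 carries an amino group, the hydrogen H3 and the hydroxyl oxygen O5, and O5 carries H5. On the product side stand the amide `C=C(C)C(C)(N)[C:3](N)=[O:5]` and the hydrogen molecule `[H][H]`. Between these pictures C3-H3 breaks, O5-H5 breaks and H5-H3 forms, and C3-O5 rises to a double bond. The four atoms C3, O5, H5 and H3 make up a ring of four at the saddle point.

The forecaster reasoned that a hydrogen transfer inside so small a ring is disfavoured by orbital symmetry and by the acute angles of the ring, so that the barrier should be very high. It reasoned further that the amino group on C3 would feed lone-pair density toward that carbon and ease the departure of H3 as something like a hydride. The forecaster thought that the stabilisation of the amide product should pull the barrier below that of a simple alcohol, but that the cost of the small ring would remain. On the geometry, the forecaster assumed that the making of the hydrogen molecule would run in front of the heavy-atom changes. It therefore expected H5 and H3 to stand close to a bonding distance at the saddle point, and it expected C3-H3 to be stretched considerably. From a hydrogen molecule pictured as almost made, the forecaster concluded that the transition state would be late.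

Geometry comes before energy. The calculation gives H5-H3 at 1.23 Å and C3-H3 at 1.94 Å and O5-H5 at 1.13 Å at the transition state. For what follows, the charges are IAO charges and the bond orders are of Wiberg's kind, in the IAO basis, at B3LYP-D3(BJ)/def2-SVP on the data set's geometries. On how far each of the three bonds has come: H5-H3 has made 30% of its change in bond order at the transition state, C3-H3 has made 79% of its change in bond order, and O5-H5 has made 46% of its change in bond order. Set side by side, at the transition state, C3-H3 is further along than H5-H3, and C3-H3 is further along than O5-H5 at the transition state. The fourth bond of the ring appears in the calculation as C3-O5 with a bond order of 1.14 at the transition state. The charges describe the two hydrogens differently: the calculation finds H3 with a charge of -0.44 e and H5 with a charge of 0.29 e. The two heavy atoms of the ring appear as C3 with a charge of 0.47 e and O5 with a charge of -0.57 e. For the bonds as a group, on average the three forming and breaking bonds stand at 52% of their change in bond order.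

The question of height needs a convention: unless something else is named, an energy here is an electronic energy at B3LYP-D3/TZVP in the gas phase, and a barrier is counted from the reactant as the data set optimised it on its own. The energies are the RGD1 data set's own, at B3LYP-D3/TZVP; the set assigned the saddle point to this reaction with a trained classifier and reports no path followed from it at a DFT level; bond orders and charges are ours, at B3LYP-D3(BJ)/def2-SVP on the data set's geometries. For the elimination the calculation gives a barrier of 70.4 kcal/mol in electronic energy at B3LYP-D3/TZVP in the gas phase (above the reactant as the data set optimised it on its own). The balance between the two sides comes out as a 3.8 kcal/mol reaction energy in electronic energy at B3LYP-D3/TZVP in the gas phase (between the molecules of the two sides, each as the data set optimised it on its own). For the addition of the hydrogen molecule to the amide, the back reaction, the calculation gives a reverse barrier of 66.6 kcal/mol in electronic energy at B3LYP-D3/TZVP in the gas phase (above the separate products, each as the data set optimised it on its own).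

The verdicts are taken item by item. On the height: the blind forecast of 78.0 kcal/mol for the barrier in electronic energy at B3LYP-D3/TZVP in the gas phase (above the reactant as the data set optimised it on its own) lies 7.6 kcal/mol over the calculated value. On the new bond between the two hydrogens: the blind forecast of 0.98 Å for H5-H3 at the transition state is 0.25 Å shorter than the calculated value. On the bond from carbon to hydrogen: the forecast of 1.55 Å for C3-H3 is 0.39 Å shorter than the calculated value. On the position of the saddle point: the blind forecast that the transition state would be late does not hold: the transition state is central.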